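In `CC(C)C[C:7]1=[C:5](Cl)[CH2:2][S:1](=O)(=O)[CH2:4]1>>CC(C)C[C:7]([C:5](Cl)=[CH2:2])=[CH2:4].O=[S:1]=O`, the bonds that have to be broken are C2-S1 and C4-S1, and no atom gains a new partner. The step drawn here, read from left to right, is a cheletropic loss of sulfur dioxide from a 3-sulfolene to a diene. The reactant `CC(C)C[C:7]1=[C:5](Cl)[CH2:2][S:1](=O)(=O)[CH2:4]1` is a five-membered ring made of S1, C2, C5, C7 and C4. S1 is the ring's sulfur and carries two oxygens, each drawn with a double bond. C2 and C4 are methylene carbons, each bonded to S1; C2 is also bonded to C5, and C4 to C7. C5 and C7 share the ring's double bond. C5 carries a chlorine atom, and C7 carries an isobutyl group. With both bonds to S1 broken, S1 leaves with its two oxygens as sulfur dioxide, `O=S=O`. The four carbons C2, C5, C7 and C4 form the chain of the diene `[CH2:2]=[C:5](Cl)[C:7](=[CH2:4])CC(C)C`. C2-C5 rises to a double bond, C7-C4 rises to a double bond, and C5-C7 drops to a single bond. C2 and C4 are the methylene ends of the diene. Nothing was optimised in a solvent model: the gas-phase geometries are kept, and the energy in such a model is computed on them as they are; all barriers rest on electronic energies from B3LYP-D3(BJ)/def2-SVP; the zero of every barrier is the reactant at its lowest located minimum. For this step a barrier of 22.5 kcal/mol in the gas phase stands beside one of 23.0 kcal/mol in a conductor-like polarizable continuum model of toluene: a change of +0.5 kcal/mol. Among the steps counted for the class, 494 in all, this change of medium moves the barrier by +0.7 kcal/mol in the median; +0.1 kcal/mol to +1.2 kcal/mol covers eight of ten steps; this step belongs to those counted and lies within that span. Should a further step of the class come up, add 0.7 kcal/mol to its barrier in the gas phase to estimate the one in the conductor-like model of toluene; the margin on that is 0.6 kcal/mol, the span's greatest distance from the median; the margin speaks of the shift alone and leaves open whether the continuum model is right; more than half of the median shift is margin here (0.6 kcal/mol of 0.7 kcal/mol): the direction carries to a further step, the size much less so. Taking this step as the case, 22.5 kcal/mol plus 0.7 kcal/mol is 23.2 kcal/mol; the calculation in the conductor-like model of toluene gives 23.0 kcal/mol; the two lie 0.2 kcal/mol apart, inside the margin; had nothing been added, 0.5 kcal/mol would lie between the two. B3LYP-D3(BJ)/def2-SVP puts this step's gas-phase barrier too low: on the same geometries ωB97M-V/def2-TZVP gives 35.4 kcal/mol.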